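`[Ru:5]<-1([Cl:3])(=[CH:4]C)([Cl:1])(<-[CH2:6]=[CH:2]1C[C@H]1C(=O)C=C2[C@](C)(C1)[C@@H](C)C(=O)C=C2)<-[C]1N(c2c(cc(cc2C)C)C)C=CN1c1c(C)cc(C)cc1C`

Start with the organic partner: an allyl group on a fused pair of carbon rings, with its end alkene, C2-C6, sitting side-on on Ru5. Here is the step: `[Ru:5]<-1([Cl:3])(=[CH:4]C)([Cl:1])(<-[CH2:6]=[CH:2]1C[C@H]1C(=O)C=C2[C@](C)(C1)[C@@H](C)C(=O)C=C2)<-[C]1N(c2c(cc(cc2C)C)C)C=CN1c1c(C)cc(C)cc1C>>[Ru:5]1([Cl:3])([C@H:2]([CH2:6][C@H:4]1C)C[C@@H]1C[C@@]2([C@@H](C)C(C=CC2=CC1=O)=O)C)(<-[C]1N(C=CN1c1c(C)cc(C)cc1C)c1c(C)cc(cc1C)C)[Cl:1]`

What happens here is the closure of a four-membered ring from a ruthenium carbene and a bound alkene. The carbene partner is C4, tied to Ru5 by a double bond and carrying a methyl group. The fused rings hang off C2 through one methylene link; they hold two enone units and two methyl groups, and the drawing leaves all of that unchanged at the end. In the starting complex Ru5 bears a dimesityl imidazolylidene carbene and two chloride ligands. Each ring nitrogen of that carbene carries its mesityl group, and the two chlorides, Cl1 and Cl3, stay on the metal throughout the drawing.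

As drawn, C4-C6 forms; the side-on hold of the alkene gives way to a bond from C2 to Ru5. C4 keeps its methyl group, and C2 keeps its tether to the rings. Both energies and geometries were produced by OrbMol v2, which is a neural network potential; OrbMol v2 approximates ωB97M-V/def2-TZVPD, and a small network taught at that level on similar steps corrected geometries and energies alike. All three points were computed as singlets. Only this one step of the cycle was calculated.

Now, what does the drawing leave open? How far along is the new bond at the saddle point? Does the old alkene stretch early or late? Where does the metal stand with C6 once the ring has formed? What happens to the chlorides across the metal? And how tall is the climb?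

Take the new bond first. At the saddle point C4-C6 is 2.13 Å, in the second minimum 1.60 Å. At the saddle point Ru5-C2 is 2.14 Å, in the second minimum 1.96 Å. Now the old bonds of the two partners. Ru5-C4 is 1.81 Å in the first minimum, 1.84 Å at the saddle point and 1.95 Å in the second minimum. At the saddle point C2-C6 comes to 1.41 Å; it is 1.36 Å in the first minimum and 1.56 Å in the second minimum. Next, the angles at the metal. The angle C4-Ru5-C2 reads 97° in the transition structure, against 111° in the first minimum and 88° in the second minimum. The angle Cl3-Ru5-Cl1 is 175° in the first minimum, 178° at the saddle point and 178° in the second minimum.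

One thing to add to the picture of the end form, where Ru5, C4, C6 and C2 make up the ring. Though it is not drawn, at the end C6 is in contact with Ru5. Ru5-C6 is 2.27 Å at the transition state and 2.20 Å in the second minimum.

Last come the energies. Barriers are counted from the first minimum, in gas-phase electronic energy. The forward step takes a climb of 2.0 kcal/mol to the saddle point. One initial conformer stands behind the barrier. Counted from the start, the final form is 3.5 kcal/mol lower. The way from the end form back to the start takes a return barrier of 5.5 kcal/mol. In one direction, forward or back, the barrier lies near the error of the method. One last note for the file: the electronic energies hold no zero-point energy.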